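You start where the forecaster started, with the drawing alone: it had the structures, the bonds that change, the level, the medium and the question, and it had no number of the calculation. The drawing is this one: `CO[C:6](=[CH2:3])/[CH:8]=[CH:7]/N(C)C.C[C:9]#[C:4]C#N>>CO[C:6]1=[CH:8][C@@H:7](N(C)C)[C:9](C)=[C:4](C#N)[CH2:3]1`. As drawn, from left to right, this step is a Diels-Alder reaction with an alkyne as the dienophile. Partner A is `[CH2:3]=[C:6](/[CH:8]=[CH:7]/N(C)C)OC`, which bears C3, C6, C7 and C8, and partner B is `C[C:9]#[C:4]C#N`, which bears C4 and C9.

What can you read off directly? In partner A, C3 is a methylene end joined by a double bond to C6, which bears the methoxy group. C6 is joined to C8, and C8 is joined by a double bond to C7, which bears the dimethylamino group. In partner B, a triple bond joins C4, which carries the cyano group, to C9, which carries the methyl group. Two bonds form, C3-C4 and C7-C9, and they close a ring of six atoms: C3, C6, C8, C7, C9 and C4. C3-C6 and C8-C7 drop to single bonds, C4-C9 drops to a double bond, and C6-C8 rises to a double bond.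

So what did the forecaster make of this? The forecaster reasoned that the dimethylamino and methoxy groups would both donate into the diene. It reasoned that the cyano group would make partner B a good acceptor. C9 should be its most electrophilic carbon, since attack there would put negative charge next to the nitrile. Joining C7 to C9 should build positive charge on the amine side and negative charge on the alkyne side. The forecaster concluded that C7-C9 would be the well-advanced bond at the transition state and that C3-C4 would stay long. It thought that the groups on the two partners would lower the barrier. The forecaster expected a strongly exothermic step, and it inferred that the transition state would sit early.

Now to the optimised structure. How far apart are the atoms of each new bond at the saddle point? At the methylene end of partner A, the calculation finds a C3-C4 distance of 2.10 Å at the transition state. The forecast of 2.65 Å for C3-C4 came out 0.55 Å too long. At the amine-bearing end, the structure has a C7-C9 distance of 2.44 Å. The forecast of 2.12 Å for C7-C9 came out 0.32 Å too short. And where do these two distances finish? The path closes with a C3-C4 distance of 1.51 Å at the product end of the path and a C7-C9 distance of 1.52 Å.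

For the next question, the bond orders are of Wiberg's kind, in the IAO basis and the charges are IAO charges, at B3LYP-D3(BJ)/def2-SVP. How far have the two new bonds come? The saddle point carries C3-C4 with a bond order of 0.40 at the transition state and C7-C9 with a bond order of 0.22. Within the old framework of partner A stand C6-C8 with a bond order of 1.32, C3-C6 with a bond order of 1.37 and C8-C7 with a bond order of 1.43. The old triple bond of partner B appears as C4-C9 with a bond order of 2.24. Put as progress, C3-C4 stands at 40% of its change in bond order, and C7-C9 stands at 23% of its change in bond order. The two forming bonds have made 31% of their change in bond order on average, with a synchronicity of 0.72 at the transition state. The blind forecast that the transition state would be early holds: the saddle point is early.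

How many stages does the path have? The path runs in one stage. And what passes between the partners at the saddle point? Partner A has given up 0.25 e of charge at the transition state, and partner B has taken up 0.25 e of charge at the transition state.

Now the energies. Unless something else is named, an energy here is an electronic energy at ωB97M-V/def2-TZVP on geometries from B3LYP-D3(BJ)/def2-SVP in the gas phase and a barrier is counted from the separated molecules. Between the two ends of the step stands a -57.5 kcal/mol reaction energy at ωB97M-V/def2-TZVP//B3LYP-D3(BJ)/def2-SVP in the gas phase, in electronic energy, between the separate, relaxed molecules of the two sides. What does the saddle point cost, part by part? The 15.5 kcal/mol of electronic energy to distort partner A, the 20.3 kcal/mol of electronic energy to distort partner B and the electronic interaction energy of -18.3 kcal/mol between them add up to the barrier of 17.5 kcal/mol in electronic energy above the separated molecules at B3LYP-D3(BJ)/def2-SVP in the gas phase. How high is the climb at the level that counts here? The calculation arrives at a 23.3 kcal/mol barrier at ωB97M-V/def2-TZVP//B3LYP-D3(BJ)/def2-SVP in the gas phase, in electronic energy, above the separated molecules. The blind forecast of 11.0 kcal/mol for the barrier in electronic energy above the separated molecules at ωB97M-V/def2-TZVP//B3LYP-D3(BJ)/def2-SVP in the gas phase came out 12.3 kcal/mol too low.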